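Start with the bonds to make and break, labelled in `C/[CH:6]=[CH:4]/[CH:3]=[CH:5]\[C:2](Br)=[C:8]=O>>C[C@@H:6]1[CH:4]=[CH:3][CH:5]=[C:2](Br)[C:8]1=O`. As drawn, from left to right, this step is a six-electron ring closure of a dienylketene to a cyclohexa-2,4-dienone. C8-C6 forms and closes the ring. No bond breaks outright. C8-C2, C5-C3 and C4-C6 each drop to a single bond; C2-C5 and C3-C4 each rise to a double bond. The reactant is an open chain with a ketene at one end: C8 carries the oxygen and is double-bonded to C2, which bears the bromine. At the other end of the chain, C6 bears a methyl group and one hydrogen. The product is a six-membered cyclic ketone. In it C8 is the carbonyl carbon, C2 is a ring alkene carbon bearing the bromine, and C6 is a ring carbon with the methyl group and one hydrogen, drawn as a defined stereocentre. One set of geometries, optimised at B3LYP-D3(BJ)/def2-SVP, serves both levels; a reaction energy is the difference between the reactant and the product, each at its lowest located minimum; the comparison is of electronic energies in the gas phase. For this step the calculation gives a reaction energy of -28.8 kcal/mol at B3LYP-D3(BJ)/def2-SVP and of -25.4 kcal/mol at B3LYP-D3(BJ)/def2-TZVP: a shift of +3.4 kcal/mol. In this class, with 127 steps counted, shifts run from +2.5 kcal/mol to +4.2 kcal/mol in eight cases of ten, with a median of +3.3 kcal/mol; this step is among those counted and lies inside that span. As to a further step of the class, the estimate of the reaction energy at B3LYP-D3(BJ)/def2-TZVP is the value at B3LYP-D3(BJ)/def2-SVP plus 3.3 kcal/mol, usually to within 0.9 kcal/mol, that span's farthest reach from its median; the margin tells how well the one level can stand in for the other in this class, not how accurate either is. On this step: -28.8 kcal/mol plus 3.3 kcal/mol gives -25.5 kcal/mol, where B3LYP-D3(BJ)/def2-TZVP gives -25.4 kcal/mol, a gap of 0.1 kcal/mol, inside the margin.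

How often such an estimate holds was counted on some computed cases of the class; for further cases it may hold less often.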